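In `C=[C:6]1[O:5][C:8](=O)[C@:4]1(C)c1ccoc1>>C=[C:6]=[O:5].C[C:4](c1ccoc1)=[C:8]=O`, C4-C6 and C8-O5 break, and C4-C8 and O5-C6 each rise to a double bond. As drawn, from left to right, this step is a [2+2] cycloreversion of a 4-alkylidene beta-lactone to two ketenes.

What is the molecule on the left? The reactant `C=[C:6]1[O:5][C:8](=O)[C@:4]1(C)c1ccoc1` is a four-membered lactone that carries a furan ring. Its ring runs from C4 to the carbonyl carbon C8, on to the ring oxygen O5, then to C6, and closes back on C4.

What sits at the reacting atoms? C6 bears a methylene end, joined by a double bond outside the ring. C8 bears the carbonyl oxygen. C4 is a fully substituted stereocentre: it bears a methyl group and the furan ring, which is attached through a ring carbon that is not adjacent to the furan oxygen.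

What stands on the right? The two breaks divide the ring between two separate molecules. The ketene `C=[C:6]=[O:5]` takes C6 and O5, so the former ring oxygen is now a terminal oxygen. The ketene `C[C:4](=[C:8]=O)c1ccoc1` takes C4 and C8, along with the methyl group and the furan ring.

Is any pair of atoms joined on the right that stood apart on the left? There is none. What is new on the product side is a second bond between atoms that were already neighbours. C4 is no longer a stereocentre in the drawing of the product.

Energies, geometries and harmonic frequencies alike come from B3LYP-D3(BJ)/def2-SVP, gas phase; in this class one molecule becomes two; each reaction energy is the difference between the separate, relaxed molecules of the two sides: what the product side has, less what the reactant side has. The correction of this step is -4.6 kcal/mol: its reaction energy is 26.8 kcal/mol in electronic energy and 22.2 kcal/mol with zero-point energy. Splitting one molecule into two turns some vibrations into free motion; each vibration holds zero-point energy even at absolute zero, and the product side carries less of that energy. Leaving the class aside and counting all 8,144 computed steps in which one molecule becomes two, none larger than 24 non-hydrogen atoms, the median correction is -3.8 kcal/mol, four in five from -5.0 kcal/mol to -2.4 kcal/mol; so a step of no known class is estimated by its electronic reaction energy less 3.8 kcal/mol, with 1.4 kcal/mol as the margin. Counting this class alone, 54 steps give a median correction of -4.9 kcal/mol, four in five between -5.3 kcal/mol and -4.5 kcal/mol; this step's own correction lies inside that range. The class's rule gives a further step's reaction energy with zero-point energy as its electronic reaction energy less 4.9 kcal/mol, give or take 0.4 kcal/mol, that range's farthest reach from its median; it is the correction's spread that the margin measures: how accurate the reaction energy is at this level is another matter. For this step the coarser estimate is 23.0 kcal/mol, the computed value 22.2 kcal/mol: 0.8 kcal/mol away, inside the coarser rule's margin of 1.4 kcal/mol. The class's rule yields 26.8 kcal/mol less 4.9 kcal/mol, that is 21.9 kcal/mol, and leaves 0.3 kcal/mol to the computed 22.2 kcal/mol: inside the class's margin of 0.4 kcal/mol; the nearer estimate is the class's.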